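`[H]/N=C1/[N:1]([CH:4]=[O:7])[CH2:6]1`

The bond to be made is C6-O7 and the bond to be broken is C6-N1, in the rearrangement `[H]/N=C1/[N:1]([CH:4]=[O:7])[CH2:6]1>>[H]/N=C1/[N:1]=[CH:4][O:7][CH2:6]1`. A class here gathers steps in which the same bonds change; in this step a carbon-oxygen bond forms, a carbon-nitrogen bond breaks, a carbon-nitrogen single bond becomes a double bond and a carbon-oxygen double bond becomes a single bond; its fellow members are steps that start from one molecule, from two public data sets, recomputed here. The sorting looks at the changing bonds and at which of them share an atom, at nothing beyond in the molecule; the members hold up to 10 non-hydrogen atoms.

Reactant and product are neutral isomers, each with three carbons, two nitrogens and one oxygen. The reactant is built on a three-membered ring of N1, C6 and an unlabelled carbon. That carbon, the imine carbon, carries an exocyclic double bond to a nitrogen bearing one hydrogen. C6 is a methylene group, bonded to N1 and the imine carbon. N1 has a formyl group as its third substituent: C4 bears one hydrogen and a double bond to O7. O7 and C6 share no bond in the reactant; the chain of bonds between them runs through C4 and N1. C6-N1 breaks, which opens the three-membered ring, and C6-O7 forms. C4-N1 rises to a double bond and C4-O7 drops to a single bond. At the saddle point N1, C4, O7 and C6 form a ring of four atoms. The product holds a new five-membered ring containing the imine carbon, in which O7 bridges C4 and C6 and N1 bears two ring bonds.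

Both barriers count from the minimum at the reactant end of the path, at B3LYP-D3(BJ)/def2-SVP, with geometries and harmonic frequencies of that level, as an ideal gas at 298.15 K and 1 atm; in this class one molecule passes through the saddle point. From electronic to Gibbs free energy a barrier adds three changes: zero-point energy, thermal enthalpy, and entropy times minus the temperature. This step has an electronic barrier of 38.4 kcal/mol; in free energy it stands at 36.9 kcal/mol: a correction of -1.5 kcal/mol. -2.3 kcal/mol is the median correction over 111 of the class's steps, and -3.1 kcal/mol to -1.1 kcal/mol holds four in five of them; the step told here lies inside that range. To estimate a further step of this class, take 2.3 kcal/mol off its electronic barrier and expect to be within 1.2 kcal/mol, as for at least four in five counted steps. Tried on this step: 38.4 kcal/mol with 2.3 kcal/mol taken off comes to 36.1 kcal/mol; the calculation gives 36.9 kcal/mol: 0.8 kcal/mol off, inside the margin.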